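At the reactant end of the path, before any bond has started to change, there is one molecule, a bicyclic ketone. The step as drawn is `FC(F)[C:2]1=[C:3](c2ccccc2)[C@@H:9]2CC[C@H:8]1[C:1]2=[O:5]>>[O+:5]#[C-:1].FC(F)[C:2]1=[CH:8]CC[CH:9]=[C:3]1c1ccccc1`. The step drawn here, read from left to right, is a cheletropic loss of carbon monoxide from a cyclic ketone to a diene.

The ketone, `FC(F)[C:2]1=[C:3](c2ccccc2)[C@@H:9]2CC[C@H:8]1[C:1]2=[O:5]`, has seven ring atoms. The carbonyl carbon C1 forms a one-atom bridge between the bridgehead carbons C8 and C9, and its double bond goes to O5. Each bridgehead carries one hydrogen. Two other bridges join C8 and C9: one is made of two methylene groups, and the other is made of C2 and C3, which are linked by a double bond. C2 is bonded to C8 and bears a difluoromethyl group. C3 is bonded to C9 and bears a phenyl group. The two substituents thus stand on neighbouring carbons of the alkene, and each of these carbons is attached to one bridgehead. C1 bears nothing beyond O5 and its two bridgehead neighbours.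

On the right of the arrow stand two molecules: carbon monoxide, `[C-:1]#[O+:5]`, made of C1 and O5, and the diene `FC(F)[C:2]1=[CH:8]CC[CH:9]=[C:3]1c1ccccc1`. Two bonds break, C9-C1 and C8-C1, and each of them ties the carbonyl carbon to a bridgehead. With both gone, C1 departs from the ring system and O5 stays attached to it. C1-O5 goes from the double bond of the ketone to the triple bond of carbon monoxide. In the remaining carbon skeleton, C9-C3 rises to a double bond and C2-C8 rises to a double bond, while C3-C2 drops to a single bond. The six-membered ring of the ketone, made up of C2, C3, C9, the two methylene carbons and C8, is also the ring of the diene. Each former bridgehead keeps its hydrogen and its methylene neighbour and becomes an alkene carbon. The difluoromethyl group on C2 and the phenyl group on C3 now stand on the two inner carbons of the diene, which are linked by C3-C2.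

At B3LYP-D3(BJ)/def2-SVP in the gas phase: electronic energies, counted from the minimum at the reactant end of the path; a bond's progress is the share made of its change in Wiberg bond order between the path's two ends. This step's barrier is 35.8 kcal/mol and its reaction energy +10.1 kcal/mol. At the saddle point C9-C1 measures 2.08 Å (bond order 0.41) and C8-C1 measures 2.13 Å (bond order 0.37). 57%: so far, on the mean, the two breaking bonds have come at the saddle point; over 333 steps of the class, computed alike, the median is 58%, and the middle eight tenths run from 56% to 60%: this step lies at the lower edge of that span, within a point of its end. These steps split at their median reaction energy, +28.4 kcal/mol: the less uphill half has its saddle points at a median of 57%, the other half at 58%: within a point of each other: in this class the two halves do not part; this step is of the less uphill half. Three classes, computed alike and ordered by their median reaction energies, each with that median and, behind it, the median of how far the bonds have come at its saddle points: 67 steps of the kind a diimide reduction of an alkyne: -89.5 kcal/mol, 15%; 299 steps of the kind a 1,3-dipolar cycloaddition of a sulfine (a thiocarbonyl oxide) to an alkene: -30.6 kcal/mol, 37%; this step's own class, 333 steps: +28.4 kcal/mol, 58%. Eight of ten or more of the steps of this step's class keep within 2 points of its median; allow for as much on a next step of the class. At the more reliable ωB97M-V/def2-TZVP the median reaction energy for the 1,3-dipolar cycloaddition of a sulfine to an alkene would be about -27 kcal/mol in place of -30.6 kcal/mol.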